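We begin with what the forecaster has on the board: the drawn structures, the bonds that change, the level, the medium and the question, with no number from the calculation. The step on the board is `O=c1[nH]c(-c2cc(S(=O)(N3CCN(C)CC3)=O)ccc2OCC)nc2c1c(cc(OC)[c:8]2[CH:7]=[CH2:3])O.C[CH:9]C>>C1N(C)CCN(S(=O)(=O)c2cc(c(cc2)OCC)-c2[nH]c(c3c(n2)[c:8]([CH:7][CH2:3][CH:9](C)C)c(cc3O)OC)=O)C1`. As drawn, the step is an addition of a carbon radical at the unsubstituted end of a vinyl arene. C3 is the terminal carbon of the vinyl group and carries two hydrogens. C7 carries one hydrogen and joins the ring carbon C8, and one neighbour of C8 is the ring carbon that bears the methoxy group. C9 is the radical centre of the isopropyl radical, set between its two methyl groups. As drawn, C3-C9 forms, C3-C7 becomes a single bond, and the product carries its radical centre on C7.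

The forecaster reasoned that the step should be strongly exergonic because a new single bond would replace a pi bond and a stabilised benzylic radical would form at C7. The forecaster expected an early transition state, and it reasoned that the forming C3-C9 bond should remain long. The forecaster thought of the free energy barrier as an electronic part plus a further cost. The forecaster reasoned that the weakly bound partners would have largely paid the translational entropy penalty before the barrier, and it reasoned that ordering the soft intermolecular modes at the saddle point should add that further cost.

Now we turn to the calculation, one bond at a time. For the numbers we take the setting: gas-phase free energy (1 atm, 298 K, Grimme's treatment of low modes), with barriers counted from the complex of the two partners. Energies and geometries were produced by the neural network potential OrbMol v2.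

In the calculation, the vinyl bond has C3-C7 measuring 1.33 Å at the start of the path, a C3-C7 distance of 1.35 Å in the transition state and a C3-C7 distance of 1.49 Å in the path's last minimum. Beside it, on the ring side of C7, we read a C7-C8 distance of 1.47 Å in the path's first minimum, a C7-C8 distance of 1.46 Å at the saddle point and a C7-C8 distance of 1.39 Å at the path's end. The new bond between the partners shows a C3-C9 separation of 1.55 Å in the path's last minimum. The other picture of that bond has C3-C9 measuring 2.35 Å at the saddle, and the guess of 2.33 Å for C3-C9 was 0.02 Å too short.

On the energy balance of the step, we write down a -24.4 kcal/mol reaction energy from start to end of the path. The climb itself comes out as a 9.2 kcal/mol barrier, and the blind forecast of 8.0 kcal/mol for the barrier was 1.2 kcal/mol too low. The start is one located arrangement of the partners, in one conformer, which need not be the lowest. The potential imitates ωB97M-V/def2-TZVPD.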